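For the step `COc1cccc([C:5]2=[C:8](C#N)[C@H:6]3O[C@@H:1]2[CH:3]=[CH:4]3)c1>>COc1cccc(-[c:5]2[c:8](C#N)[cH:6]o[cH:1]2)c1.[CH:4]#[CH:3]`, how far along its path does the saddle point lie, how does that go with the reaction energy, and where does this step stand among the steps of its class?

The substituents sit on the two carbons of the bridge that stays in the product. C5 bears a phenyl ring, and that ring carries a methoxy group meta to its bond to C5. C8 bears a cyano group. C5 and C8 are joined by a drawn double bond. Next to them stand the two bridgeheads: C1 is bonded to C5, and C6 is bonded to C8. Each bridgehead carries one hydrogen and the bridging oxygen. The two bridgeheads therefore differ in their neighbours, one sitting beside the aryl-bearing carbon and the other beside the cyano-bearing carbon. The second carbon bridge, C3 and C4, is joined by a drawn double bond and carries one hydrogen on each carbon, with no other substituent.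

As drawn, from left to right, this step is a retro-Diels-Alder loss of an alkyne from a 7-oxanorbornadiene to a furan.

Two bonds break in this step, C6-C4 and C1-C3, and each of them ties a bridgehead to the unsubstituted bridge. C3 and C4 leave as the small molecule `[CH:4]#[CH:3]`, and C3-C4 rises to a triple bond. The remaining skeleton is the five-membered ring of the furan `COc1cccc(-[c:5]2[cH:1]o[cH:6][c:8]2C#N)c1`, made of C1, C5, C8, C6 and the oxygen. In a Kekulé drawing of that furan, C6-C8 and C5-C1 rise to double bonds, and C8-C5 drops to a single bond. The oxygen stays bonded to both bridgehead carbons, the phenyl ring stays on C5, and the cyano group stays on C8. As drawn, no bond forms between atoms that were apart: one molecule becomes two, and every change beyond the two breaks is a change of order between atoms already bonded. The two bonds to watch along the path are C6-C4 and C1-C3.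

How far a bond has come means the share that it has made of its change in Wiberg bond order between the path's two ends; energies are electronic, at B3LYP-D3(BJ)/def2-SVP, in the gas phase, counted from the minimum at the reactant end of the path. This step's barrier is 39.9 kcal/mol and its reaction energy +14.9 kcal/mol. At the saddle point C6-C4 measures 2.15 Å (bond order 0.39) and C1-C3 measures 2.18 Å (bond order 0.37). 61%: so far, on the mean, the two breaking bonds have come at the saddle point; over 90 steps of the class, computed alike, the median is 60%, and the middle eight tenths run from 59% to 62%: this step lies at the upper edge of that span, within a point of its end. Halved at the median of their reaction energies, +11.2 kcal/mol, these steps show a median of 60% at the saddle points of the less uphill half and of 61% in the other half: within a point of each other: in this class the two halves do not part; this step is of the more uphill half. Three classes computed alike, in the order of their median reaction energies, each with that median and with the median of how far the bonds have come at its saddle points: a 1,3-dipolar cycloaddition of a nitrile imine to an alkyne, 149 steps: -107.9 kcal/mol, 15%; a rearrangement of an isocyanide to a nitrile, 195 steps: -19.3 kcal/mol, 61%; this step's class, 90 steps: +11.2 kcal/mol, 60%. A next step of this step's class has 2 points to allow for around the class's median: eight of ten or more of its steps keep within that.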